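The forecaster judged from the drawn structures, the bonds that change, the level and the medium alone, and it saw no number of the calculation. The reaction as drawn is `Fc1c(F)c(F)c([N:2]=[N+:1]=[N-:3])c(F)c1F.CC(=O)[C:5]#[CH:9]>>CC(=O)[c:5]1[n:3][n:1][n:2](-c2c(F)c(F)c(F)c(F)c2F)[cH:9]1`. As drawn, from left to right, this step is a 1,3-dipolar cycloaddition of an azide to an alkyne. Partner A is `[N-:3]=[N+:1]=[N:2]c1c(F)c(F)c(F)c(F)c1F`, which bears N1, N2 and N3, and partner B is `[CH:9]#[C:5]C(C)=O`, which bears C5 and C9. The azide chain runs from N2 through N1 to N3, and N2 is bonded to the pentafluorophenyl ring. The alkyne carries the acetyl group on C5 and a hydrogen on C9. The two new bonds are N2-C9 and N3-C5. The product contains a five-membered ring.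

The forecaster reasoned that the acetyl group would withdraw electron density from the alkyne and that the pentafluorophenyl ring would lower both frontier orbitals of the azide. The forecaster mistakenly assumed that the azide HOMO would have its largest coefficient on N3, though in an azide that lies on the substituted nitrogen, here N2, and it took the alkyne LUMO to have its largest on C9. From its mistaken premise about the azide, the forecaster reasoned that N2 bonding to C9 would be a mismatch with the assumed coefficients. It argued that this supposed mismatch and the electron poverty of both partners should keep the barrier from being low. The forecaster expected the lowered alkyne LUMO to help the barrier somewhat. The forecaster thought that the carbonyl should hinder bond formation at C5 and that N3-C5 should be the longer forming bond, with N2-C9 somewhat shorter. The forecaster pictured an azide that would have to bend and an alkyne that would have to distort, with new bonds still long, and it concluded that the transition state would be central.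

Three questions arise from this reasoning: how long the two new bonds are at the saddle point, how far they have come, and how high the barrier stands. The optimised saddle point has a single imaginary frequency of 373i cm-1. Its structure shows an N2-C9 distance of 2.13 Å at the transition state. The forecast of 2.15 Å for N2-C9 was 0.02 Å too long, which counts as a hit. The other new bond comes to an N3-C5 distance of 2.19 Å. On N3-C5, the forecast of 2.30 Å for N3-C5 was 0.11 Å too long, which counts as a hit. Set side by side, N3-C5 at the transition state, 2.19 Å, is longer than N2-C9, 2.13 Å. For comparison, the cycloadduct has an N2-C9 distance of 1.36 Å at the product end of the path and an N3-C5 distance of 1.37 Å.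

Lengths alone leave open how much bonding exists at the saddle point, and that calls for a second measure. For this measure, charges are IAO charges and bond orders are Wiberg bond orders in the IAO basis, at B3LYP-D3(BJ)/def2-SVP. The saddle point carries an N2-C9 bond order of 0.30 at the transition state and an N3-C5 bond order of 0.29. The same structure has an N1-N3 bond order of 2.15 and a C9-C5 bond order of 2.49. On the scale of the whole path, N2-C9 stands at 24% of its change in bond order, and N3-C5 stands at 22% of its change in bond order. On average the two forming bonds stand at 23% of their change in bond order. The blind forecast that the transition state would be central does not hold: the saddle point is early. The path has a single stage, and N2-C9 and N3-C5 are about equally far along at the transition state. In the motion across the saddle point, of the stretching of the two forming bonds in the imaginary mode, N3-C5 makes up 66%. Between the two partners, the calculation assigns a net charge of -0.01 e on partner A at the transition state and a net charge of 0.01 e on partner B at the transition state.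

Energies enter at this point of the argument. For them, here the level is ωB97M-V/def2-TZVP//B3LYP-D3(BJ)/def2-SVP in the gas phase, energies are told in electronic energy and a barrier is measured from the separated molecules, save where something else is named. The isolated partners have frontier orbitals whose spacing can be compared in both directions: the gap from the HOMO of partner B to the LUMO of partner A at B3LYP-D3(BJ)/def2-SVP, 5.7 eV, is larger than the gap from the HOMO of partner A to the LUMO of partner B at B3LYP-D3(BJ)/def2-SVP, 5.2 eV. Deforming each partner into its shape at the saddle point carries a cost: the electronic distortion energy of partner B at B3LYP-D3(BJ)/def2-SVP in the gas phase, 6.6 kcal/mol, is smaller than that of partner A, 17.8 kcal/mol. Against that cost stands an electronic interaction energy of -14.2 kcal/mol between the two distorted partners at the transition state at B3LYP-D3(BJ)/def2-SVP in the gas phase. The step as a whole comes with a -76.1 kcal/mol reaction energy between the separate, relaxed molecules of the two sides, in electronic energy at ωB97M-V/def2-TZVP//B3LYP-D3(BJ)/def2-SVP in the gas phase. What remains is the height of the barrier itself. On the geometries optimised at B3LYP-D3(BJ)/def2-SVP, the saddle point's and those of the minima on both sides, the barrier in electronic energy above the separated molecules in the gas phase comes to 10.1 kcal/mol at B3LYP-D3(BJ)/def2-SVP, 13.7 kcal/mol at B3LYP-D3(BJ)/def2-TZVP, 14.3 kcal/mol at M06-2X/6-31G(d), 12.8 kcal/mol at PBE0-D3(BJ)/def2-TZVP and 15.8 kcal/mol at ωB97M-V/def2-TZVP. The blind forecast of 21.0 kcal/mol for the barrier in electronic energy above the separated molecules at ωB97M-V/def2-TZVP//B3LYP-D3(BJ)/def2-SVP in the gas phase was 5.2 kcal/mol too high.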